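Take `FC(F)(F)[C:6]([O:7][C@H:5](C1OCCO1)[CH:1]=[CH2:4])=[NH:3]>>FC(F)(F)[C:6](=[O:7])[NH:3][CH2:4]/[CH:1]=[CH:5]\C1OCCO1` and read off the bonds to be made and broken: N3-C4 has to form and O7-C5 has to break. The step drawn here, read from left to right, is a [3,3]-sigmatropic rearrangement of an allylic imidate to an amide (the Overman type).

The reactant `[CH2:4]=[CH:1][C@H:5]([O:7][C:6](=[NH:3])C(F)(F)F)C1OCCO1` is an imidate built on C6. That carbon bears a trifluoromethyl group, a double bond to N3 and a single bond to O7, and N3 carries one hydrogen. O7 links C6 to C5, the allylic carbon. C5 is a stereocentre as drawn: it bears one hydrogen, O7, the vinyl group made of C1 and C4, and a dioxolane ring, a five-membered ring with two oxygens, joined through the carbon between those two oxygens. C1 carries one hydrogen, and C4, the end of the vinyl group, carries two. The trifluoromethyl group and the dioxolane ring stand outside the reacting atoms, and none of their own bonds changes in the drawing.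

On the oxygen and nitrogen side, N3-C6 drops to a single bond and C6-O7 rises to a double bond. On the carbon side, C1-C4 drops to a single bond and C5-C1 rises to a double bond. At the saddle point N3, C6, O7, C5, C1 and C4 form a ring of six atoms, in a chair.

The product is `[O:7]=[C:6]([NH:3][CH2:4]/[CH:1]=[CH:5]\C1OCCO1)C(F)(F)F`, an amide. C6 now bears the carbonyl oxygen O7, and N3 bears its hydrogen and the methylene carbon C4. The new alkene lies between C1 and C5, with C4 and the dioxolane ring cis across it as drawn, and C5 is no longer a stereocentre.

Barriers from the reactant at its lowest located minimum, in electronic energy, in the gas phase, on geometries optimised at B3LYP-D3(BJ)/def2-SVP. This step's barrier is 42.2 kcal/mol at M06-2X/def2-TZVP and 40.5 kcal/mol at ωB97M-V/def2-TZVP: it moves by -1.7 kcal/mol. The class's own record, 85 steps computed alike: a median move of -2.1 kcal/mol, eight of ten from -3.0 kcal/mol to -1.4 kcal/mol: this step lies inside that span. In eight of ten or more of these steps the class's median, added to the barrier at M06-2X/def2-TZVP, gave the barrier at ωB97M-V/def2-TZVP to within 0.9 kcal/mol: on a next step of the class computed alike allow for that much. For this step the sum is 40.1 kcal/mol and the barrier at ωB97M-V/def2-TZVP 40.5 kcal/mol: 0.4 kcal/mol apart, within the allowance; with nothing added the two barriers lie 1.7 kcal/mol apart; this step is one of the 85 steps counted.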